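For the reaction `C/[N+:9]([CH2-:1])=[CH:7]/C#N.C1CC1[C:4]#[CH:6]>>C[N:9]1[CH2:1][CH:6]=[C:4](C2CC2)[C@H:7]1C#N`, which bonds must change, and how high is the barrier of this step?

C7-C4 and C1-C6 have to be made. No bond has to be broken outright: C4-C6 goes from a triple to a double bond, C7-N9 goes from a double to a single bond, and C1-N9 is drawn as a single bond on both sides of the arrow.

Start with the partner `[CH2-:1]/[N+:9](C)=[CH:7]\C#N`. Its reacting part is the three-atom unit C1, N9 and C7, with nitrogen in the middle. C1 is a methylene end and carries the formal negative charge. N9 carries the formal positive charge and a methyl group. C7 is joined to N9 by the drawn double bond, and it bears one hydrogen and the cyano group.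

The other partner, `[CH:6]#[C:4]C1CC1`, offers the alkyne carbons. C6 is the terminal carbon and bears a hydrogen, while C4 bears the cyclopropyl group.

The ends of the three-atom unit, C1 and C7, each take one alkyne carbon. C7 is joined to C4 and C1 to C6, so a ring closes through N9. The product `C[N:9]1[CH2:1][CH:6]=[C:4](C2CC2)[C@H:7]1C#N` has a five-membered ring, which runs N9, C1, C6, C4, C7 and back to N9, and it carries no formal charges. Its one ring double bond lies between C4 and C6. As drawn, the cyclopropyl-bearing C4 is bonded to the cyano-bearing C7, so these two groups stand on neighbouring ring atoms, and the terminal C6 is bonded to the methylene carbon C1. The methyl group stays on N9, and C7 is a stereocentre in the product, with hydrogen, the cyano group, N9 and C4 as its four substituents.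

Energies are electronic, at B3LYP-D3(BJ)/def2-SVP; the barrier is counted from the complex of the two partners; each number in a solvent rests on single points at the gas-phase geometries and is set against the gas phase; 0.5 kcal/mol or less counts as about the same. The calculation finds a barrier of 9.1 kcal/mol in the gas phase. With the conductor-like model, acetonitrile raises the barrier by 0.3 kcal/mol; toluene raises it by 0.2 kcal/mol: both count as about the same as in the gas phase. With SMD, acetonitrile raises the barrier by 0.1 kcal/mol; toluene leaves it unchanged to the tenth of a kcal/mol: both count as about the same as in the gas phase. For each solvent the two continuum models, the conductor-like one and SMD, give barriers within 0.5 kcal/mol of each other. By charge is meant the IAO charge. The labelled atoms are the methylene carbon C1, the nitrogen N9, the cyano-bearing carbon C7 and the alkyne carbons C4 and C6; at them C7-C4 and C1-C6 form, C4-C6 goes from a triple to a double bond, and C7-N9 goes from a double to a single bond. The labelled atoms bear 0.16 e less charge, whatever its sign, at the transition state than at the reactant end of the path. Of every 100 steps computed alike whose labelled atoms bear over 0.10 e less charge, signs aside, at the transition state, acetonitrile in the conductor-like model lowers the barrier in 31, leaves it about the same in 36 and raises it in 33: this step is one of the 36 with about the same barrier; in SMD acetonitrile leaves this step's barrier about the same.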